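`[Pd:3](<-[P:4](C(C)(C)C)(C(C)(C)C)C(C)(C)C)([Br:2])[C@H:5](C(OC)=O)[CH2:1]c1c(O)c(cc(c1)/C=C/C(OCCc1ccccc1)=O)O`

Both sides of this step keep the same frame: the aryl ring with its hydroxyl groups on C1, the unsaturated phenethyl ester on that ring, the methyl ester on C5, and the bonds Pd3-P4, Pd3-Br2 and C5-C1. The step to be assessed is `[Pd:3](<-[P:4](C(C)(C)C)(C(C)(C)C)C(C)(C)C)([Br:2])[C@H:5](C(OC)=O)[CH2:1]c1c(O)c(cc(c1)/C=C/C(OCCc1ccccc1)=O)O>>[PdH:3]<-1(<-[CH:1](c2c(O)c(cc(/C=C/C(OCCc3ccccc3)=O)c2)O)=[CH:5]1C(OC)=O)(<-[P:4](C(C)(C)C)(C(C)(C)C)C(C)(C)C)[Br:2]`. As drawn, the step is a beta-hydride elimination at palladium. An arrow in the drawing marks a ligand atom that lends electrons to the metal, and neighbouring carbons with arrows are held side-on as one unit. Behind both energies and geometries stands a neural network potential, OrbMol v2. The ligands on Pd3 at the start include tri-tert-butylphosphine and bromide. Pd3 also carries the alkyl carbon C5. At the start H1 and C1 are held by Pd3 in an agostic contact that is not drawn. In the drawing Pd3-H1 forms while C1-H1 breaks; C1 joins Pd3 as part of the bound alkene. At the start C5 stands across Pd3 from P4, at the end the former H1 from Br2; forms with the ligands rearranged were not computed.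

A forecaster was given a note on the starting form, the drawing and the kind of step, and no number. It took the start for a T-shaped palladium alkyl in which the very bulky phosphine kept out a fourth ligand, with the C1-H1 bond filling the open site roughly opposite the bromide. Much of the approach therefore looked complete to it, with H1 already near Pd3, C1-H1 stretched and the ring of Pd3, H1, C1 and C5 almost planar, and it judged that the barrier should be small. It reasoned that the electron-rich aryl group stabilised the positive charge developing on C1 and weakened the C1-H1 bond, while the ester on C5 made the metal more electrophilic and gave a conjugated alkene, at the cost of a weaker alkene donor and a fairly strong bond from C5 to Pd3. It held that bromide tolerated the incoming hydride opposite it, though not ideally, and that the agostic stabilisation had to be partly paid for while the metal gained a real hydride bond early. It therefore pictured a saddle point fairly product-like at the metal, with Pd3-H1 almost a full hydride bond and C1-H1 substantially broken.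

The calculation comes next, energies first. OrbMol v2 imitates ωB97M-V/def2-TZVPD, and a small network trained at this level on like steps corrected its electronic energies. With that correction in place, the energy profile can be read. Barriers start from the starting minimum, in gas-phase electronic energy. The path passes through a saddle point 2.1 kcal/mol above the start. A single starting conformer stands behind the barrier. The forecast of 5.0 kcal/mol for the barrier ended up 2.9 kcal/mol too high. End minus start is 0.4 kcal/mol, too little to call one the lower. In one direction, forward or back, the barrier is near the error of the method. Electronic energies include no zero-point energy, while a hydrogen moves in this step.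

The geometry locates the hydrogen along the path. At the outset C1-H1 is 1.22 Å, at the top 1.66 Å, and the guess of 1.50 Å for C1-H1 at the saddle lay 0.16 Å too short. Pd3-H1 is 1.54 Å at the top and 1.51 Å at the finish. On Pd3-H1 at the saddle the forecaster named 1.58 Å, which is 0.04 Å too long. The carbons on the metal follow: Pd3-C1 is 2.29 Å at the outset and 2.27 Å at the top, and Pd3-C5 goes from 2.05 Å through 2.15 Å at the top to 2.27 Å. C5-C1 passes from 1.48 Å at the outset to 1.41 Å at the top and to 1.37 Å at the finish. Pd3-Br2 runs from 2.46 Å at the outset to 2.51 Å at the top and to 2.56 Å at the finish, while Pd3-P4 is 2.40 Å at the outset, 2.35 Å at the top and 2.31 Å at the finish. The angle P4-Pd3-H1 is 86° at the top and 76° at the finish. At the end the two groups on the bound alkene stand on one side of the double bond.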